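Which bonds are made and broken in `CN1[CH2:1][C:4](c2ccc(Cl)cc2)=[C:3](C)[CH2:5]1>>Cn1[cH:1][c:4](-c2ccc(Cl)cc2)[c:3](C)[cH:5]1.[H][H]`, and what sits at the reacting atoms?

The step drawn here, read from left to right, is a loss of dihydrogen from a five-membered ring (a 1,4-elimination across the ring).

H1-H5 is the one bond made, and H1-C1 and C5-H5 are the two bonds broken. The reactant is a dihydropyrrole whose ring runs from the nitrogen through C1, C4, C3 and C5 back to the nitrogen. A methyl group sits on that nitrogen, and C4 and C3 share the double bond of the ring. C1 and C5, the two reacting carbons, are both methylene carbons bonded to the nitrogen. H1 sits on C1 and H5 on C5, and each of these carbons carries one further hydrogen and no other substituent. The two reacting carbons differ in their neighbours: C1 is bonded to C4, which bears a para-chlorophenyl group, and C5 is bonded to C3, which bears a methyl group. One product is the dihydrogen molecule, made up of H1 and H5. The other product is the corresponding pyrrole, in which C1 and C5 each carry one hydrogen. In its drawn form, C1-C4 rises to a double bond, as does C3-C5, and C4-C3 drops to a single bond.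

A reaction energy is the difference between the separate, relaxed molecules of the two sides; both levels are run on one set of geometries, from B3LYP-D3(BJ)/def2-SVP; electronic energies in the gas phase are used throughout.

This step's reaction energy reads 3.9 kcal/mol at B3LYP/def2-SVP and 6.0 kcal/mol at B3LYP-D3(BJ)/def2-SVP; the shift is +2.1 kcal/mol.

For this class (210 counted steps), the same change of level shifts the reaction energy by +1.7 kcal/mol in the median, by +1.4 kcal/mol to +2.1 kcal/mol in eight of ten; this step is among those counted and lies at the upper end of that span.

For a further step in this class, add 1.7 kcal/mol to its reaction energy at B3LYP/def2-SVP to estimate the one at B3LYP-D3(BJ)/def2-SVP; the margin is 0.4 kcal/mol (how far the span above reaches from its median); the margin tells how well the one level can stand in for the other in this class, not how accurate either is.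

On this step: 3.9 kcal/mol plus 1.7 kcal/mol gives 5.6 kcal/mol, where B3LYP-D3(BJ)/def2-SVP gives 6.0 kcal/mol, 0.4 kcal/mol away, inside the margin.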